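The forecaster's first thought went to the drawing itself: `CCOC(=O)[C:5]#[N+:1][O-:4].CC[C:6]#[C:9]C>>CCOC(=O)[c:5]1[n:1][o:4][c:6](CC)[c:9]1C`. The step drawn here, read from left to right, is a 1,3-dipolar cycloaddition of a nitrile oxide to an alkyne. Partner A is `CCOC(=O)[C:5]#[N+:1][O-:4]`, which bears N1, O4 and C5, and partner B is `C[C:9]#[C:6]CC`, which bears C6 and C9.

I read the structures before anything else. C5 bears the ester group. C6 bears the ethyl group and C9 bears the methyl group. Two bonds form: C5-C9 and O4-C6. The product ring holds five atoms. That much is plain, and I commit to it.

Now I follow the forecaster, starting with the height of the barrier. The forecaster reasoned that the ester group on C5 would lower the acceptor orbital of the dipole. It reasoned that the alkyl groups on the alkyne would raise its donor orbital slightly. The forecaster also expected a cost, since the linear alkyne carbons would have to bend toward the product geometry. The forecaster judged that these effects would settle on one figure for the barrier.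

Then I follow it to the lengths. The forecaster mistook the carbon end of the dipole for the more nucleophilic end, which in a nitrile oxide is the oxygen. The forecaster thought C9 would be the easier alkyne carbon to reach. The forecaster expected C5-C9 to be the shorter contact, and it expected O4-C6 to stay the longer one.

Last comes the place on the path. The forecaster pictured both new bonds as still long at the transition state. It reasoned that the alkyne would have only begun to bend. It reasoned that a strongly exothermic ring closure would still lie ahead. The forecaster concluded that the transition state would sit early.

Now the calculation, step by step. The path runs in one stage. I need the energy convention next. Unless something else is named, barriers are counted from the separated molecules and given in electronic energy, in the gas phase, at ωB97M-V/def2-TZVP//B3LYP-D3(BJ)/def2-SVP. I begin with a barrier of 10.7 kcal/mol at B3LYP-D3(BJ)/def2-SVP in the gas phase, in electronic energy, above the separated molecules. What pays for that climb? The 18.2 kcal/mol of electronic energy to distort partner A, the 7.7 kcal/mol of electronic energy to distort partner B and the electronic interaction energy of -15.2 kcal/mol between them add up to the barrier of 10.7 kcal/mol in electronic energy above the separated molecules at B3LYP-D3(BJ)/def2-SVP in the gas phase. The electronic distortion energy of partner B at B3LYP-D3(BJ)/def2-SVP in the gas phase, 7.7 kcal/mol, is smaller than that of partner A, 18.2 kcal/mol. Now the number I came for: the calculation gives a barrier of 15.2 kcal/mol at ωB97M-V/def2-TZVP//B3LYP-D3(BJ)/def2-SVP in the gas phase, in electronic energy, above the separated molecules. The blind forecast of 14.0 kcal/mol for the barrier in electronic energy above the separated molecules at ωB97M-V/def2-TZVP//B3LYP-D3(BJ)/def2-SVP in the gas phase lies 1.2 kcal/mol under the calculated value and counts as a hit.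

On to the geometry of the saddle point. I take the carbon side. The optimised structure has C5-C9 at 2.28 Å at the transition state. The forecast of 2.20 Å for C5-C9 is 0.08 Å shorter than the calculated value and counts as a hit. The new bond ends with C5-C9 at 1.44 Å at the product end of the path.

I turn to the oxygen side. The same structure has O4-C6 at 2.41 Å at the transition state. The forecast of 2.40 Å for O4-C6 is 0.01 Å shorter than the calculated value and counts as a hit. This bond ends with O4-C6 at 1.36 Å at the product end of the path.

Lengths are one measure. Bond orders are another, and I want them too. Bond orders are Wiberg bond orders in the IAO basis and charges are IAO charges, at B3LYP-D3(BJ)/def2-SVP. The saddle point carries a bond order of 0.25 for C5-C9 at the transition state and a bond order of 0.17 for O4-C6. C5-C9 has covered 21% of the way to its product bond order, and O4-C6 has covered 15% of the way to its product bond order. On average the two forming bonds stand at 18% of their change in bond order. The bonds present from the start come next, and I note a bond order of 1.48 for N1-O4, a bond order of 2.06 for C5-N1 and a bond order of 2.54 for C9-C6. For the two forming bonds as a pair I note a synchronicity of 0.83 at the transition state.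

Where on the path does this structure stand? The blind forecast that the transition state would be early holds: the transition state is early.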